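`C[O:7][C:1](C)(C)[CH:3](N)[CH:2](C)O`

On C1 sit a methoxy group, attached through O7, and two methyl groups; on its neighbour C3 sit an amino group and one hydrogen; on C2, the other neighbour of C3, sit a hydroxyl group, a methyl group and one hydrogen, in the reaction as drawn: `C[O:7][C:1](C)(C)[CH:3](N)[CH:2](C)O>>C[O:7][CH:3](N)[C:1](C)(C)[CH:2](C)O`. A carbon-carbon bond forms, a carbon-oxygen bond forms, a carbon-carbon bond breaks and a carbon-oxygen bond breaks: this pattern the step shares with the other members of its class, steps that start from one molecule, all from two public data sets, all recomputed alike. The sorting looks at the changing bonds and at which of them share an atom, at nothing beyond in the molecule; the members hold up to 10 non-hydrogen atoms. C1 has four non-hydrogen neighbours, while C3 and C2 have three each. The reactant `C[O:7][C:1](C)(C)[CH:3](N)[CH:2](C)O` is an open chain and carries no formal charge. The step is an isomerisation: reactant and product hold the same atoms, and neither contains a ring. C1-O7 breaks and C3-O7 forms, so the methoxy group leaves C1 and comes to rest on the adjacent C3. C3-C2 breaks and C1-C2 forms, so C2, with its hydroxyl and methyl groups, passes from C3 to C1. Both shifts belong to the same step, and at the saddle point the reacting atoms form a ring of four atoms: C1, O7, C3 and C2. New in the product `C[O:7][CH:3](N)[C:1](C)(C)[CH:2](C)O` is a C3 that bears oxygen and nitrogen on one carbon, beside its hydrogen and C1, and a C1 whose four neighbours are all carbon: the two methyl carbons, C3 and C2. Barriers from the minimum at the reactant end of the path, in electronic energy, in the gas phase, on geometries optimised at B3LYP-D3(BJ)/def2-SVP. +10.9 kcal/mol: by so much this step's barrier moves from B3LYP-D3(BJ)/def2-SVP, 74.7 kcal/mol, to ωB97M-V/def2-TZVP, 85.6 kcal/mol. In its class, 95 steps computed alike, the same change comes to +4.9 kcal/mol in the median and to between +1.5 kcal/mol and +8.1 kcal/mol in eight of ten: this step lies over the upper end of that span. For a next step of this class computed alike, add the class's median to its barrier at B3LYP-D3(BJ)/def2-SVP and allow 3.4 kcal/mol either way for the barrier at ωB97M-V/def2-TZVP: the sum lay that near in eight of ten or more of the steps counted. With nothing added this step's barriers at B3LYP-D3(BJ)/def2-SVP and at ωB97M-V/def2-TZVP lie 10.9 kcal/mol apart; the sum with the median, 79.6 kcal/mol, is 6.0 kcal/mol off, outside the allowance. The 95 steps counted include this step.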